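`C[N+:2]([C-:5](C1CCC1)[CH:8]=[CH2:6])=[CH2:1]`

As drawn, a methyl group sits on N2, and a cyclobutyl group and a vinyl group sit on C5, in the reaction `C[N+:2]([C-:5](C1CCC1)[CH:8]=[CH2:6])=[CH2:1]>>C[N:2]1[C:5](C2CCC2)=[CH:8][CH2:6][CH2:1]1`. As drawn, from left to right, this step is a 1,5-electrocyclisation of a C-vinyl azomethine ylide.

The reactant, `[CH2:6]=[CH:8][C-:5](C1CCC1)[N+:2](=[CH2:1])C`, is a neutral molecule with two formal charges: N2 bears the positive charge and C5 the negative one. N2 is joined by a double bond to C1, a methylene end, and by a single bond to C5. C5 in turn is joined by a single bond to C8, and C8 by a double bond to C6, the second methylene end of the molecule. The chain of reacting atoms runs C1, N2, C5, C8, C6: five atoms with a methylene carbon at each terminus. C8 bears one hydrogen and C5 bears none. The cyclobutyl ring on C5 and the methyl group on N2 take no part in the bond changes as drawn.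

One bond forms in this step: C1-C6 joins the two termini. No bond breaks as drawn. Three bonds change order: C5-C8 rises to a double bond, N2-C1 drops to a single bond, and C8-C6 drops to a single bond.

The product, `C[N:2]1[CH2:1][CH2:6][CH:8]=[C:5]1C1CCC1`, is neutral and holds a new five-membered ring of one nitrogen and four carbons. N2 now bears three single bonds, and C5 bears the cyclobutyl group and the new double bond to C8.

Gas phase, electronic energies, barriers from the reactant at its lowest located minimum; the geometries come from B3LYP-D3(BJ)/def2-SVP. This step's barrier reads 9.6 kcal/mol at B3LYP-D3(BJ)/def2-SVP and 8.2 kcal/mol at ωB97M-V/def2-TZVP, a move by -1.4 kcal/mol. Of its class 93 steps are computed alike: for them that move has a median of -1.6 kcal/mol, and eight of ten lie between -1.9 kcal/mol and -0.6 kcal/mol: this step lies inside that span. What to allow for on a next step of this class computed alike: 1.0 kcal/mol around the barrier at B3LYP-D3(BJ)/def2-SVP with the class's median added, as in eight of ten or more of these steps. On this step itself 9.6 kcal/mol with the median added gives 8.0 kcal/mol, 0.2 kcal/mol from the 8.2 kcal/mol at ωB97M-V/def2-TZVP: within that allowance; taken as it is, the barrier at B3LYP-D3(BJ)/def2-SVP misses that at ωB97M-V/def2-TZVP by 1.4 kcal/mol; this step is itself among the 93 steps counted.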